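What do the bonds do when this nitrile oxide meets this alkyne: `CCOC(=O)[C:3]#[N+:8][O-:7].C[C:2]#[CH:4]>>CCOC(=O)[c:3]1[n:8][o:7][cH:4][c:2]1C`?

Start with what stands at the reacting atoms. In `CCOC(=O)[C:3]#[N+:8][O-:7]`, C3 carries an ethyl ester group and is triple-bonded to N8, which bears the positive formal charge; N8 is singly bonded to O7, which bears the negative one. In `C[C:2]#[CH:4]`, C2 carries a methyl group, and its triple-bond partner C4 carries a hydrogen. The step drawn here, read from left to right, is a 1,3-dipolar cycloaddition of a nitrile oxide to an alkyne. Two bonds form: C3-C2 joins the ester-bearing carbon to the methyl-bearing carbon, and O7-C4 joins the oxygen to the hydrogen-bearing alkyne carbon. With the product drawn in alternating bonds, C3-N8 drops to a double bond, and C2-C4 drops to a double bond. The product `CCOC(=O)[c:3]1[n:8][o:7][cH:4][c:2]1C` carries neither formal charge, and its five ring atoms run C3, N8, O7, C4, C2.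

A solvent model enters by single points alone, on the geometries optimised in the gas phase; the level is B3LYP-D3(BJ)/def2-SVP throughout, and the kind of energy is electronic; every barrier is taken from the separated molecules. This step's barrier stands at 10.8 kcal/mol in the gas phase and at 13.4 kcal/mol in a conductor-like polarizable continuum model of acetonitrile, a shift of +2.6 kcal/mol with the change of medium. Looking at all 285 counted steps of this class, the median shift of the barrier is +2.0 kcal/mol; eight of ten lie between +1.1 kcal/mol and +2.9 kcal/mol; this step, itself counted, lies within that span. For a further step that belongs to this class, its barrier in the gas phase plus 2.0 kcal/mol stands for the one in the conductor-like model of acetonitrile; the margin on that is 0.9 kcal/mol (so far does the span reach from its median); the margin takes up the spread of the shift: how near a continuum model comes to a real solvent is another matter. With this step's own numbers the rule reads 10.8 kcal/mol plus 2.0 kcal/mol, or 12.8 kcal/mol, and the calculation in the conductor-like model of acetonitrile has 13.4 kcal/mol; the two lie 0.6 kcal/mol apart, inside the margin; had nothing been added, 2.6 kcal/mol would lie between the two.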